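Which of the two new carbon-carbon bonds in this ring closure starts to form first? Here is the step as drawn: `O=[C:2]=[C:7](F)F.CC[C:4]#[C:8]COC>>CC[C:4]1=[C:8](COC)[C:2](=O)[C:7]1(F)F`. As drawn, from left to right, this step is a [2+2] cycloaddition of a ketene with an alkyne to a cyclobutenone. Partner A is `O=[C:2]=[C:7](F)F`, which bears C2 and C7, and partner B is `CC[C:4]#[C:8]COC`, which bears C4 and C8.

In partner A, C2 is the middle carbon: it carries the oxygen and a double bond to C7, and C7 carries two fluorines. In partner B, C4 and C8 are joined by a triple bond; C4 bears an ethyl group and C8 a methoxymethyl group. Two bonds form, C7-C4 and C2-C8. C7-C2 drops to a single bond, and the triple bond C8-C4 ends up as a double bond. The product is a four-membered ring, with the oxygen still on C2 and both fluorines still on C7.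

Do the two ends of partner B find their new neighbours at the same pace? Which partner gives electrons, and what does each pay to bend into shape?

Start with the geometry at the saddle point. C7-C4 at the transition state, 2.80 Å, is longer than C2-C8, 1.97 Å. For scale, the finished ring has C7-C4 at 1.52 Å at the product end of the path and C2-C8 at 1.49 Å.

By bond order is meant the Wiberg bond order in the IAO basis, by charge the IAO charge, at B3LYP-D3(BJ)/def2-SVP. How far has each new bond come? C2-C8 has made 32% of its change in bond order at the transition state, while C7-C4 has made 7% of its change in bond order. As for the sequence, along the path C2-C8 changes before C7-C4. The path runs in two stages through a single transition state, with no minimum between them. Where does the saddle point lie between the two ends? This is an early transition state, and the two forming bonds have made 19% of their change in bond order on average at the transition state.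

Now the electrons. Partner B has given up 0.25 e of charge at the transition state, and partner A has taken up 0.25 e of charge at the transition state.

Next come the energies. What follows is free energy (harmonic, 1 M) at ωB97M-V/def2-TZVP on geometries from B3LYP-D3(BJ)/def2-SVP in the gas phase, with each barrier counted from the complex of the two partners, wherever nothing else is named. What does the bending cost each partner? The electronic distortion energy of partner A at B3LYP-D3(BJ)/def2-SVP in the gas phase, 14.0 kcal/mol, is larger than that of partner B, 2.6 kcal/mol. Set against that cost, the contact between them comes to an electronic interaction energy of -17.9 kcal/mol between the two distorted partners at the transition state at B3LYP-D3(BJ)/def2-SVP in the gas phase.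

How high is the climb? The calculation gives a barrier of 9.3 kcal/mol at ωB97M-V/def2-TZVP//B3LYP-D3(BJ)/def2-SVP in the gas phase, in free energy (harmonic, 1 M), above the complex of the two partners. And where does the step end? The ring closure comes out with a -64.1 kcal/mol reaction energy at ωB97M-V/def2-TZVP//B3LYP-D3(BJ)/def2-SVP in the gas phase, in free energy (harmonic, 1 M), between the minima at the two ends of the path.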